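`FC(F)(F)c1cccc([C:2]#[C:6][CH2:1][S:8][CH:9]=[CH2:4])c1`

I look at the groups. C2 carries an aryl ring, and that ring bears a trifluoromethyl group. C1 is a methylene between C6 and S8. S8 also holds the vinyl unit C4-C9, with C4 as its methylene end. The step as drawn is `FC(F)(F)c1cccc([C:2]#[C:6][CH2:1][S:8][CH:9]=[CH2:4])c1>>FC(F)(F)c1cccc([C:2]([CH2:4][CH:9]=[S:8])=[C:6]=[CH2:1])c1`. As drawn, from left to right, this step is a propargyl Claisen-type [3,3]-sigmatropic rearrangement to an allene. I commit to the bonds. C4-C2 forms and S8-C1 breaks. C9-S8 rises to a double bond, C1-C6 rises to a double bond, and C4-C9 drops to a single bond. C6-C2 is triple on the left and double on the right. At the transition state the reacting atoms form a ring of six atoms.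

How high is the climb? The forecaster reasoned that sulfur would make the breaking bond weaker than in an oxygen analogue. It reasoned that sulfur would tolerate the charge of the reorganising chain. The barrier should then sit below that of the corresponding ether. The forecaster expected the aryl group to have little net effect on it. The forecaster reasoned that the bond swap would be close to thermoneutral because the thiocarbonyl pi bond would be weak. It thought that the new bond at C2 would pay for the conjugation lost in going to the allene. The product should therefore lie slightly below the reactant.

Now the calculation. Here the level is ωB97M-V/def2-TZVP//B3LYP-D3(BJ)/def2-SVP in the gas phase, energies are told in electronic energy and a barrier is measured from the reactant at its lowest located minimum, save where something else is named. The climb comes out as a barrier of 29.2 kcal/mol above the reactant at its lowest located minimum, in electronic energy at ωB97M-V/def2-TZVP//B3LYP-D3(BJ)/def2-SVP in the gas phase. The blind forecast of 27.0 kcal/mol for the barrier in electronic energy above the reactant at its lowest located minimum at ωB97M-V/def2-TZVP//B3LYP-D3(BJ)/def2-SVP in the gas phase proved 2.2 kcal/mol too low.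

I go through the kinds of energy. Zero-point energy comes next, and I write a barrier of 28.4 kcal/mol above the reactant at its lowest located minimum, in electronic energy with zero-point energy at ωB97M-V/def2-TZVP//B3LYP-D3(BJ)/def2-SVP in the gas phase. The enthalpy of activation is the enthalpy of the saddle point minus that of the reactant. I move on to a barrier of 27.8 kcal/mol above the reactant at its lowest located minimum, in enthalpy at ωB97M-V/def2-TZVP//B3LYP-D3(BJ)/def2-SVP in the gas phase. Then I reach a barrier of 30.9 kcal/mol above the reactant at its lowest located minimum, in free energy (harmonic, 1 atm) at ωB97M-V/def2-TZVP//B3LYP-D3(BJ)/def2-SVP in the gas phase. I swap the treatment of the low modes and get a barrier of 29.9 kcal/mol above the reactant at its lowest located minimum, in free energy (low modes after Grimme, 1 atm) at ωB97M-V/def2-TZVP//B3LYP-D3(BJ)/def2-SVP in the gas phase. Changing the standard state leaves me with a barrier of 29.9 kcal/mol above the reactant at its lowest located minimum, in free energy (low modes after Grimme, 1 M) at ωB97M-V/def2-TZVP//B3LYP-D3(BJ)/def2-SVP in the gas phase. The harmonic treatment with that same change gives a barrier of 30.9 kcal/mol above the reactant at its lowest located minimum, in free energy (harmonic, 1 M) at ωB97M-V/def2-TZVP//B3LYP-D3(BJ)/def2-SVP in the gas phase.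

Now I change the level. Keeping the structures of the saddle point and of the minima on both sides as B3LYP-D3(BJ)/def2-SVP gave them, the barrier in electronic energy above the reactant at its lowest located minimum in the gas phase is 23.0 kcal/mol at B3LYP-D3(BJ)/def2-SVP, 24.5 kcal/mol at B3LYP/6-31G(d), 20.7 kcal/mol at B3LYP-D3(BJ)/6-31G(d) and 29.2 kcal/mol at ωB97M-V/def2-TZVP. Measured from the geometry's own level, from B3LYP-D3(BJ)/def2-SVP to B3LYP/6-31G(d)//B3LYP-D3(BJ)/def2-SVP the barrier, counted from the reactant at its lowest located minimum, rises by 1.5 kcal/mol; both barriers are in electronic energy in the gas phase. On the same footing, from B3LYP-D3(BJ)/def2-SVP to B3LYP-D3(BJ)/6-31G(d)//B3LYP-D3(BJ)/def2-SVP the barrier, counted from the reactant at its lowest located minimum, falls by 2.3 kcal/mol; both barriers are in electronic energy in the gas phase.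

Where does the step lead? The geometry's level gives a -6.2 kcal/mol reaction energy between the minima at the two ends of the path, in electronic energy at B3LYP-D3(BJ)/def2-SVP in the gas phase. The path ends at a -3.5 kcal/mol reaction energy between the minima at the two ends of the path, in electronic energy at ωB97M-V/def2-TZVP//B3LYP-D3(BJ)/def2-SVP in the gas phase. I also note a -4.4 kcal/mol reaction energy between the reactant and the product, each at its lowest located minimum, in electronic energy at ωB97M-V/def2-TZVP//B3LYP-D3(BJ)/def2-SVP in the gas phase. The blind forecast of -2.0 kcal/mol for the reaction energy in electronic energy between the reactant and the product, each at its lowest located minimum at ωB97M-V/def2-TZVP//B3LYP-D3(BJ)/def2-SVP in the gas phase proved 2.4 kcal/mol too high.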